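Here is the step, `CO[C:2]([CH:7]=[CH2:5])=[CH2:1].C/[CH:9]=[CH:4]/C=O>>CO[C:2]1=[CH:7][CH2:5][C@@H:9](C)[C@H:4](C=O)[CH2:1]1`: how high is its barrier, and what does its transition state look like?

The forecaster's first thought on seeing the structures was that the four-carbon unit of the methoxy compound would close a six-membered ring onto the carbon-carbon double bond of the unsaturated aldehyde. As drawn, from left to right, this step is a Diels-Alder reaction. Partner A is `[CH2:5]=[CH:7][C:2](=[CH2:1])OC`, which bears C1, C2, C5 and C7, and partner B is `C/[CH:9]=[CH:4]/C=O`, which bears C4 and C9.

Let us read the drawing first. C1 and C5 are the two ends of the four-carbon unit, and C2 carries the methoxy group. C4 carries the formyl group and C9 carries the methyl group. The new bonds are C5-C9 and C1-C4. C7-C2 rises to a double bond. C5-C7 drops to a single bond, C2-C1 drops to a single bond, and C9-C4 drops to a single bond.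

Now follow the forecaster's path toward a barrier. The forecaster reasoned that the methoxy group on C2 would push electron density chiefly onto C1. It reasoned that the aldehyde would pull density from the double bond and make C9 the more electrophilic end. The forecaster judged that joining C1 to C4 would put the most nucleophilic carbon on the less electrophilic one. It concluded that the polar help to the barrier would then be only partly available. The forecaster thought that the methyl group on C9 would also weaken the pull of the aldehyde and add to the barrier. The forecaster inferred its figure for the barrier from these effects.

The same reasoning was carried over to the geometry. In the forecaster's view neither forming bond would be strongly preferred, given the mismatched polarity. The forecaster expected C1-C4 to be somewhat shorter, since it would join the most electron-rich carbon to the carbon next to the carbonyl. It expected the methyl group on C9 to lengthen C5-C9. The forecaster reasoned that both bonds would still be long at the transition state, and that the four-carbon unit would have only partly flattened. It concluded that the transition state would be early.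

Now we can turn to the calculation, and the energy comes first: here the level is ωB97M-V/def2-TZVP//B3LYP-D3(BJ)/def2-SVP in the gas phase, energies are told in electronic energy with zero-point energy and a barrier is measured from the separated molecules, save where something else is named. With the saddle point and the minima on both sides kept as optimised at B3LYP-D3(BJ)/def2-SVP, the barrier in electronic energy with zero-point energy above the separated molecules in the gas phase comes to 16.3 kcal/mol at B3LYP-D3(BJ)/def2-SVP, 26.3 kcal/mol at B3LYP/6-31G(d), 21.0 kcal/mol at M06-2X/6-311+G(d,p), 14.2 kcal/mol at PBE0-D3(BJ)/def2-SVP and 23.5 kcal/mol at ωB97M-V/def2-TZVP. The blind forecast of 19.0 kcal/mol for the barrier in electronic energy with zero-point energy above the separated molecules at ωB97M-V/def2-TZVP//B3LYP-D3(BJ)/def2-SVP in the gas phase lies 4.5 kcal/mol under the calculated value. The closing of the ring comes with a reaction energy of -37.1 kcal/mol between the separate, relaxed molecules of the two sides, in electronic energy with zero-point energy at ωB97M-V/def2-TZVP//B3LYP-D3(BJ)/def2-SVP in the gas phase.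

Next, look at the orbitals of the separate partners. The calculation places the HOMO of partner A at -6.0 eV at B3LYP-D3(BJ)/def2-SVP, and partner B has the LUMO of partner B at -1.8 eV at B3LYP-D3(BJ)/def2-SVP. The gap from the HOMO of partner A to the LUMO of partner B at B3LYP-D3(BJ)/def2-SVP, 4.3 eV, is smaller than the gap from the HOMO of partner B to the LUMO of partner A at B3LYP-D3(BJ)/def2-SVP, 6.2 eV.

Let us go on to the geometry of the saddle point. The optimised structure has a C5-C9 distance of 2.02 Å at the transition state. The forecast of 2.32 Å for C5-C9 is 0.30 Å longer than the calculated value. The second new bond appears with a C1-C4 distance of 2.47 Å. The forecast of 2.25 Å for C1-C4 is 0.22 Å shorter than the calculated value. The ring of the product then has a C5-C9 distance of 1.54 Å at the product end of the path and a C1-C4 distance of 1.55 Å.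

Distances are one measure, and electrons give another: bond orders are Wiberg bond orders in the IAO basis and charges are IAO charges, at B3LYP-D3(BJ)/def2-SVP. The new bonds show a bond order of 0.50 for C5-C9 at the transition state and a bond order of 0.25 for C1-C4. Within the four-carbon unit there is a bond order of 1.32 for C7-C2, a bond order of 1.42 for C5-C7 and a bond order of 1.45 for C2-C1. The old double bond of partner B has a bond order of 1.37 for C9-C4. Between the two molecules, partner A has given up 0.13 e of charge at the transition state, and partner B has taken up 0.13 e of charge at the transition state.

How far along the path does all this stand? C5-C9 stands at 50% of its change in bond order at the transition state, and C1-C4 stands at 26% of its change in bond order. The two forming bonds have made 38% of their change in bond order on average. The blind forecast that the transition state would be early holds: the transition state is early.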